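Let us begin with what the drawing gives us. In `O=c1o[cH:7][cH:3][cH:4][cH:5]1` the ring oxygen sits on C7 and the carbonyl carbon of the ring sits on C5, with C3 and C4 between those two ends. In `O=C[C:2](Cl)=[CH2:1]` the carbon C2 carries a chlorine and an aldehyde group, while C1 is a bare methylene end. We write the whole step on the board: `O=c1o[cH:7][cH:3][cH:4][cH:5]1.O=C[C:2](Cl)=[CH2:1]>>O=C[C@@:2]1(Cl)[C@@H:7]2OC(=O)[C@@H:5]([CH:4]=[CH:3]2)[CH2:1]1`. The step drawn here, read from left to right, is a Diels-Alder reaction of a 2-pyrone with an alkene. Two bonds form, C5-C1 and C7-C2. On the drawing C1-C2, C7-C3 and C5-C4 drop to single bonds and C4-C3 rises to a double bond. The ring oxygen and the carbonyl group of the ring end up as an ester bridge across the new bicyclic skeleton. The transition state we follow is s-cis: the aldehyde oxygen stands on the same side of its bond to C2 as the double bond C1-C2.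

The forecaster reasoned that the aldehyde and the chlorine on C2 would leave C1 electron-poor. It reasoned that the ring oxygen would push electron density through C7 and C3 onto C5, so C5 should be the richer end of the diene. It thought that C7 would be the poorer end. The forecaster concluded that C5-C1 would develop first and that C7-C2 would lag behind, all in a single stage with no intermediate. The forecaster judged that the alkene should be doubly activated and that the ring should be a reasonably good diene; it inferred from this what the barrier would be. The forecaster argued that the need to disrupt the delocalisation of the ring should put the transition state near the middle of the path.

Now we walk along the path from the reactant end. One word on vocabulary: by bond order is meant the Wiberg bond order in the IAO basis. For energies, the setting, unless another is named: electronic energy, B3LYP-D3(BJ)/def2-SVP, the gas phase, with a barrier measured from the complex of the two partners. On the climb we look at C5-C1 and C7-C2: the point at 27% of the stretch of the path in which the bonds change has an electronic energy at B3LYP-D3(BJ)/def2-SVP in the gas phase of 16.5 kcal/mol above the complex of the two partners, with 2.17 Å for C5-C1 (bond order 0.28), 2.70 Å for C7-C2 (0.10).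

Where does the transition state lie? 42% of the stretch of the path in which the bonds change lies before the transition state. The blind forecast that the transition state would be central does not hold: judged by how far the bond changes have come at the transition state, 39% on average (under 40% early, over 60% late), the transition state is early; the per cent of the stretch says where it lies on the way, which is another measure.

How high is it? The calculation gives a 23.9 kcal/mol barrier in electronic energy above the complex of the two partners at ωB97M-V/def2-TZVP//B3LYP-D3(BJ)/def2-SVP in the gas phase. On the path itself we have a 20.2 kcal/mol barrier in electronic energy above the complex of the two partners at B3LYP-D3(BJ)/def2-SVP in the gas phase. The blind forecast of 17.0 kcal/mol for the barrier in electronic energy above the complex of the two partners at B3LYP-D3(BJ)/def2-SVP in the gas phase lies 3.2 kcal/mol under the calculated value.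

Do C5-C1 and C7-C2 change together or one after the other? C5-C1 reaches half of its change at 39% of the stretch of the path in which the bonds change. C7-C2 reaches half of its change at 67% of that stretch. The blind forecast that C5-C1 would change before C7-C2 along the path holds: along the path C7-C2 lags behind C5-C1. As for the form of the whole passage, the forecast that the path would run in one stage holds: the path runs in one stage.

Then we look at C7-C2 once more: the point at 73% of the stretch of the path in which the bonds change has an electronic energy at B3LYP-D3(BJ)/def2-SVP in the gas phase of 9.7 kcal/mol above the complex of the two partners, with 1.62 Å for C5-C1 (bond order 0.88), 2.17 Å for C7-C2 (0.56). From the point at 73% of that stretch the energy has 24.8 kcal/mol yet to fall to the minimum at the product end of the path. Then comes a reaction energy that comes to -15.1 kcal/mol in electronic energy between the minima at the two ends of the path at B3LYP-D3(BJ)/def2-SVP in the gas phase. With the geometries unchanged, a better level, ωB97M-V/def2-TZVP, gives this step a reaction energy of -22.1 kcal/mol.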